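`OC[C:4](/[CH:6]=[CH:3]\[CH:2]=[CH2:1])=[CH2:8]>>OC[C:4]1=[CH:6][CH:3]=[CH:2][CH2:1][CH2:8]1`

`COC(=O)O[C:4](/[CH:6]=[CH:3]\[CH:2]=[CH2:1])=[CH2:8]>>COC(=O)O[C:4]1=[CH:6][CH:3]=[CH:2][CH2:1][CH2:8]1`

Each of the two reactions drawn here, read from left to right, is a 6 pi electrocyclic ring closure.

Same in the hydroxymethyl member and the methoxycarbonyloxy member: an open chain of six carbons, running C8, C4, C6, C3, C2, C1, with double bonds at C4-C8, C3-C6 and C1-C2. Each molecule is a triene, and the double bond in the middle of the chain, C3-C6, is drawn cis. C1 and C8 are the two methylene ends of the chain.

The bond changes are the same in both reactions. C1-C8 forms, joining the two methylene ends, and no bond breaks outright. C4-C8 drops to a single bond, C3-C6 drops to a single bond, and C1-C2 drops to a single bond. C2-C3 rises to a double bond, and C6-C4 rises to a double bond.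

The one thing changed is the group on C4. The hydroxymethyl member has a hydroxymethyl group there, joined through its carbon. The methoxycarbonyloxy member has a methoxycarbonyloxy group, joined through an oxygen atom that carries a carbonyl carbon with a methoxy group on it. C4 stands next to C8, one of the two atoms of the new bond, and no bond inside the group changes.

Each product is a six-membered all-carbon ring, a cyclohexadiene, with the group still on its ring carbon.

One set of geometries, from B3LYP-D3(BJ)/def2-SVP, serves both levels; the zero of both barriers is the reactant at its lowest located minimum; a gap is called only where it is larger than 1.0 kcal/mol; the numbers compared are electronic energies in the gas phase. At M06-2X/def2-TZVP the calculation gives 28.0 kcal/mol for the hydroxymethyl member and 29.1 kcal/mol for the methoxycarbonyloxy member, a gap of 1.1 kcal/mol with the hydroxymethyl member as the lower. At ωB97M-V/def2-TZVP the barrier is 27.8 kcal/mol for the hydroxymethyl member and 29.0 kcal/mol for the methoxycarbonyloxy member, a gap of 1.2 kcal/mol with the hydroxymethyl member as the lower. The hydroxymethyl member's barrier moves by -0.2 kcal/mol from M06-2X/def2-TZVP to ωB97M-V/def2-TZVP, the methoxycarbonyloxy member's by -0.1 kcal/mol: the gap (the methoxycarbonyloxy member's barrier less the hydroxymethyl member's) goes from +1.1 kcal/mol to +1.2 kcal/mol and so moves by 0.1 kcal/mol. Across 108 counted pairs of 88 reactions in this class, a gap moves by 0.3 kcal/mol in the median where a barrier moves by 0.2 kcal/mol (sizes alone), and by 0.4 kcal/mol or less in eight pairs of ten; where the gap is called at M06-2X/def2-TZVP, in 64 pairs, the order holds at ωB97M-V/def2-TZVP in 50, turns in none and is too close to call in 14; the count holds this pair too. With a further pair of the class in view, take the gap at M06-2X/def2-TZVP as the estimate of the gap at ωB97M-V/def2-TZVP, usually to within 0.4 kcal/mol; a barrier by itself moves by 0.2 kcal/mol in the median, no further than a gap (0.3 kcal/mol); the 0.4 kcal/mol comes from the spread of the gaps' moves and holds nothing of the error of either level. For this pair the gap's move is 0.1 kcal/mol: within the 0.4 kcal/mol of eight in ten; and the order stands: the lower barrier is the hydroxymethyl member's at M06-2X/def2-TZVP and at ωB97M-V/def2-TZVP.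

How often such an estimate holds was counted on some computed cases of the class; for further cases it may hold less often.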